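Student: Where along the path does this rearrangement reach its top, and do the two main bonds change side by side?

Start with what the drawing shows. The reactant is `C/[CH:4]=[CH:8]/[CH2:6][O:5]/[CH:3]=[CH:7]\C1CC1`. An oxygen atom, O5, links two carbon chains. On one side it carries the methylene carbon C6, which is joined to C8, and C8 is double-bonded to C4; C4 bears a methyl group. On the other side O5 is bonded to C3, which is double-bonded to C7; C7 bears a three-membered carbon ring. The product is `C[C@H:4]([CH:8]=[CH2:6])[C@@H:7](C1CC1)[CH:3]=[O:5]`. Comparing the two drawings, C7-C4 forms and O5-C6 breaks. C3-O5 rises to a double bond, so C3 ends as the carbon of an aldehyde. C6-C8 rises to a double bond as well, which leaves a terminal alkene. C7-C3 drops to a single bond, and C8-C4 drops to a single bond. C4 and C7 both become stereocentres. At the transition state the reacting atoms form a ring of six atoms, in a chair shape.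

What would one say from the structures alone? The forecaster reasoned that all the bond changes pass through a single saddle point with no intermediate, so the path should run in one stage. It reasoned that a strong carbonyl group replaces weaker bonding, and it expected the transition state to be central. The forecaster thought that in this family of rearrangements the breaking carbon-oxygen bond would be stretched while the forming carbon-carbon bond would still be long, so cleavage should come before formation. The forecaster argued that the three-membered ring on C7 could stabilise developing radical-like or charge character there, and that the methyl group on C4 could help the allylic part. It expected a barrier somewhat below the parent value of this kind of rearrangement.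

Now to the computed path, with two conventions stated beforehand. For the energies, barriers are counted from the minimum at the reactant end of the path; unless something else is named they are given in electronic energy, in the gas phase, at B3LYP-D3(BJ)/def2-SVP. For the bonds, the bond orders are of Wiberg's kind, in the IAO basis.

Look at the top of the path, and there at the two distances across the six-membered arrangement: at 40% of the stretch of the path in which the bonds change the electronic energy at B3LYP-D3(BJ)/def2-SVP in the gas phase is 25.6 kcal/mol above the minimum at the reactant end of the path, with C7-C4 at 2.45 Å (bond order 0.27), O5-C6 at 2.02 Å (0.36). As the height of the climb the calculation gives a barrier of 25.6 kcal/mol in electronic energy above the minimum at the reactant end of the path at B3LYP-D3(BJ)/def2-SVP in the gas phase. Beside it stands a barrier of 31.8 kcal/mol in electronic energy above the minimum at the reactant end of the path at ωB97M-V/def2-TZVP//B3LYP-D3(BJ)/def2-SVP in the gas phase. On that height, the blind forecast of 26.0 kcal/mol for the barrier in electronic energy above the minimum at the reactant end of the path at B3LYP-D3(BJ)/def2-SVP in the gas phase came out 0.4 kcal/mol too high, which counts as a hit.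

Where does this top lie among the bond changes? The blind forecast that the transition state would be central holds: judged by how far the bond changes have come, the transition state is central.

Next, move toward the product end and watch the same two bonds again, along with the energy: at 75% of the stretch of the path in which the bonds change the electronic energy at B3LYP-D3(BJ)/def2-SVP in the gas phase is 14.0 kcal/mol above the minimum at the reactant end of the path, with C7-C4 at 2.01 Å (bond order 0.67), O5-C6 at 2.37 Å (0.08).

That leaves your second question, the sequence of the two bonds. The blind forecast that O5-C6 would change before C7-C4 along the path holds: along the path C7-C4 lags behind O5-C6.

Finally, the number of stages: the forecast that the path would run in one stage holds: the path has a single stage.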